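`Cl[C:7]([CH:9]=[C:2]=[O:10])=[O:5].FC(F)(F)[C:6]#[CH:8]>>FC(F)(F)[c:6]1[c:2](=[O:10])[cH:9][c:7](Cl)[o:5][cH:8]1`

`Cl[C:7]([CH:9]=[C:2]=[O:10])=[O:5].C[Si](C)(C)[C:6]#[CH:8]>>C[Si](C)(C)[c:6]1[c:2](=[O:10])[cH:9][c:7](Cl)[o:5][cH:8]1`

As drawn, from left to right, either reaction is a [4+2] cycloaddition of an alpha-oxoketene with an alkyne to a 4H-pyran-4-one.

The trifluoromethyl member and the trimethylsilyl member start from the same alpha-oxoketene, and each takes a terminal alkyne as its partner. In this ketene, C2 carries O10 and is doubly bonded to C9; C9 bears one hydrogen and is singly bonded to C7, the carbon of a carbonyl chloride whose oxygen is O5. The alkyne supplies C6 and C8, joined by a triple bond, and C8 bears a hydrogen. Two bonds form in each reaction: O5-C8 and C2-C6. No bond breaks as drawn. In the same step C7-C9 rises to a double bond, O5-C7 drops to a single bond and C9-C2 drops to a single bond, while C8-C6, triple in the alkyne, is drawn double in the product. The one group that differs stands on C6, an atom that gains a bond: the trifluoromethyl member has a trifluoromethyl group there, the trimethylsilyl member a trimethylsilyl group. Each product is a ring of C6, C2, C9, C7, O5 and C8, with O10 as the ketone oxygen on C2, chlorine on C7, hydrogen on C9 and C8, and the varied group on C6.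

Two barriers that lie 1.0 kcal/mol or less apart count as too close to call; all barriers here come from one level, B3LYP-D3(BJ)/def2-SVP, in the gas phase; both kinds of energy rest on the geometries computed at B3LYP-D3(BJ)/def2-SVP, and the harmonic frequencies are computed there too; either member's barrier starts from the separated molecules; 298.15 K and 1 atm, ideal gas, are the conditions of the free energies; the free energy, unlike the electronic energy, counts that two separate molecules give up free motion to reach one saddle point.

The barriers in electronic energy are 17.8 kcal/mol for the trifluoromethyl member and 12.5 kcal/mol for the trimethylsilyl member; the trimethylsilyl member's is the lower by 5.3 kcal/mol.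

In free energy one finds a barrier of 30.8 kcal/mol for the trifluoromethyl member and of 25.4 kcal/mol for the trimethylsilyl member; the gap is 5.4 kcal/mol, and the lower barrier is the trimethylsilyl member's.

The change from electronic energy to free energy moves the trifluoromethyl member's barrier by +13.0 kcal/mol and the trimethylsilyl member's by +12.9 kcal/mol: the gap (the trimethylsilyl member's barrier less the trifluoromethyl member's) goes from -5.3 kcal/mol to -5.4 kcal/mol and so moves by 0.1 kcal/mol.

Over 299 counted pairs, made of 216 reactions of this class, the median size of a barrier's move is 12.7 kcal/mol, that of a gap's move 0.5 kcal/mol; 0.8 kcal/mol or less holds for eight of ten gaps; of the 196 pairs whose gap is called in electronic energy, the order is kept in free energy by 170, turned round by none and too close to call for 26; this pair is among those counted.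

Where a further pair of the class comes in, the gap in electronic energy carries over to free energy as it is, within 0.8 kcal/mol in eight cases of ten; a barrier by itself moves by 12.7 kcal/mol in the median, at least twice as far as a gap (0.5 kcal/mol); what is counted is how the change of the kind of energy carries through a pair, not the error of the harmonic treatment.

This pair's own move of the gap, 0.1 kcal/mol, lies within the 0.8 kcal/mol of eight in ten; the pair's order holds: the trimethylsilyl member has the lower barrier in electronic energy and in free energy.

How often such an estimate holds was counted on some computed cases of the class; for further cases it may hold less often.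

Outside that comparison, on the same geometries, the more reliable ωB97M-V/def2-TZVP gives electronic barriers of 24.9 kcal/mol for the trifluoromethyl member and 20.0 kcal/mol for the trimethylsilyl member.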